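`C[CH2:9][O:3][CH2:4][N:6](N)NN`

I start with the ring. At the saddle point the reacting atoms C9, O3, C4 and N6 form a ring of four atoms. I draw the starting molecule, `C[CH2:9][O:3][CH2:4][N:6](N)NN`, and trace the chain. C9 is the methylene of the ethyl group. It is bonded to O3. O3 is bonded to C4, a methylene. C4 is bonded to N6, the nitrogen that also bears two nitrogen groups.

Now the products. One is `[O:3]=[CH2:4]`. The other is `C[CH2:9][N:6](N)NN`. I read off what has to change. C9-N6 forms. C9-O3 breaks. C4-N6 breaks. C4-O3 rises to a double bond. So the ethyl group passes from oxygen to nitrogen, and the unit made of O3 and C4 leaves as a molecule of its own. I commit to that picture and move on.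

The saddle point and the minima on both sides of it were optimised at B3LYP-D3(BJ)/def2-SVP in the gas phase. The other two levels are single points on those geometries.

What do I want to know? How high is the barrier of this step? By how much does the number differ when I go from the geometry's own level to each of the other two? I need a convention before any energy: barriers are counted from the minimum at the reactant end of the path; unless something else is named they are given in electronic energy, in the gas phase, at B3LYP-D3(BJ)/def2-SVP.

Shifts come ahead of barriers. I take the level that shares the basis set with the geometry's own level. There, in electronic energy in the gas phase, the change from B3LYP-D3(BJ)/def2-SVP to B3LYP/def2-SVP//B3LYP-D3(BJ)/def2-SVP raises the barrier, counted from the minimum at the reactant end of the path, by 2.9 kcal/mol.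

Next I turn to the remaining level. Here, in electronic energy in the gas phase, the change from B3LYP-D3(BJ)/def2-SVP to M06-2X/def2-TZVP//B3LYP-D3(BJ)/def2-SVP raises the barrier, counted from the minimum at the reactant end of the path, by 7.2 kcal/mol.

Now the barriers themselves, in the same order of levels. In the calculation, with the saddle point and the minima on both sides kept as optimised at B3LYP-D3(BJ)/def2-SVP, the barrier in electronic energy above the minimum at the reactant end of the path in the gas phase comes to 64.9 kcal/mol at B3LYP-D3(BJ)/def2-SVP, 67.8 kcal/mol at B3LYP/def2-SVP and 72.1 kcal/mol at M06-2X/def2-TZVP.

One thing is left: the energy between the two ends of the path. I take the same three levels again. For the geometry's own level I note a reaction energy in electronic energy between the minima at the two ends of the path at B3LYP-D3(BJ)/def2-SVP in the gas phase that comes to 5.6 kcal/mol. The second level has a reaction energy in electronic energy between the minima at the two ends of the path at B3LYP/def2-SVP//B3LYP-D3(BJ)/def2-SVP in the gas phase that comes to 7.3 kcal/mol. The third level has a reaction energy in electronic energy between the minima at the two ends of the path at M06-2X/def2-TZVP//B3LYP-D3(BJ)/def2-SVP in the gas phase that comes to 9.0 kcal/mol.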